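Take the groups at the reacting atoms as they are drawn: `CC(C)(C)c1cc[c:4]([N+:5]#[C-:6])cc1>>CC(C)(C)c1cc[c:4]([C:6]#[N:5])cc1`. The step drawn here, read from left to right, is a rearrangement of an isocyanide to a nitrile.

What sits on the left? You have a benzene ring with two substituents, placed opposite each other on the six-membered ring. One is a tert-butyl group, a quaternary carbon carrying three methyl groups. The other is the isocyanide group, attached like this: the ring carbon C4 carries N5, and N5 carries the terminal carbon C6. What are the neighbours of C4? Two ring carbons, each bearing a hydrogen, so no substituent stands next to the reacting group. The tert-butyl group stands on the ring carbon opposite C4, three ring bonds away. Now look at the two atoms outside the ring. N5 and C6 are joined by a triple bond, N5 carries a formal plus charge and C6 a formal minus charge. N5 has two neighbours, C4 and C6. C6 has one, N5, and bears no hydrogen and no further group.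

Which bonds must change? Two of them: the bond C4-N5 breaks, and the new bond C4-C6 forms. Which atoms take part in these changes? C4, N5 and C6. The tert-butyl group and the ring hydrogens appear unchanged on the right, and the six-membered ring is intact there. Count the atoms on both sides and you get the same set, so the two molecules are isomers.

And what is new on the right? C4 now bears C6, C6 stands between C4 and N5, and N5 is the terminal atom, bearing its triple bond to C6 and nothing else. Neither atom carries a formal charge: this is a cyano group, attached to the ring through carbon.

Both barriers count from the reactant at its lowest located minimum, at B3LYP-D3(BJ)/def2-SVP, with geometries and harmonic frequencies of that level, as an ideal gas at 298.15 K and 1 atm; in this class one molecule passes through the saddle point. Added here are the changes in zero-point energy and thermal enthalpy and the entropy term, which is minus the temperature times the change in entropy. A correction of -1.5 kcal/mol leads from 42.0 kcal/mol in electronic energy to 40.5 kcal/mol in free energy. In the 192 reactions counted for this class the median correction is -1.5 kcal/mol, four in five from -1.9 kcal/mol to -1.3 kcal/mol; here it lies inside that range. Among these reactions a correction of -1.5 kcal/mol brought the electronic barrier to the one in free energy, within a margin of 0.4 kcal/mol, in at least four cases in five. For this reaction the median correction gives 40.5 kcal/mol, the computed barrier 40.5 kcal/mol: a gap of 0.0 kcal/mol, inside the margin.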